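Take the step as drawn, `Fc1cc(F)cc([C@H:1]([CH:5]=[CH2:6])[O:9][C:8](C(Cl)(Cl)Cl)=[NH:2])c1>>Fc1cc(F)cc(/[CH:1]=[CH:5]\[CH2:6][NH:2][C:8](C(Cl)(Cl)Cl)=[O:9])c1`, and look at what sits on the reacting atoms. C1 carries a hydrogen, a difluorophenyl ring and O9, and it is joined to C5, the inner carbon of a vinyl group that ends in C6. O9 is bonded to C8, which bears a trichloromethyl group and a double bond to N2, a nitrogen with one hydrogen. The step drawn here, read from left to right, is a [3,3]-sigmatropic rearrangement of an allylic imidate to an amide (the Overman type). What has to change? N2-C6 forms and O9-C1 breaks, C8-O9 rises to a double bond, N2-C8 drops to a single bond, C1-C5 rises to a double bond, and C5-C6 drops to a single bond. At the transition state the reacting atoms form a ring of six, arranged as a chair.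

How high should that climb be? The forecaster mistakenly reasoned that the trichloromethyl group on C8 would make N2 an acceptable nucleophile toward C6, when in fact this electron-withdrawing group makes N2 less nucleophilic. It reasoned that the same group would weaken O9-C1. The aryl ring on C1 should stabilise the partial positive character at C1, though the two fluorines should reduce this benefit. The forecaster thought that the same-side placing of aryl and methylene in the product would raise the barrier. And where should the step end? The forecaster argued that the amide would be far more stabilised than the imidate. The forecaster expected a negative reaction energy driven mainly by amide formation. The forecaster expected the cis alkene to offset part of that gain.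

Now to the numbers. Barriers are counted from the reactant at its lowest located minimum; unless something else is named they are given in electronic energy, in the gas phase, at ωB97M-V/def2-TZVP//B3LYP-D3(BJ)/def2-SVP. The calculation gives a barrier in electronic energy above the reactant at its lowest located minimum at ωB97M-V/def2-TZVP//B3LYP-D3(BJ)/def2-SVP in the gas phase that comes to 35.8 kcal/mol. The blind forecast of 28.0 kcal/mol for the barrier in electronic energy above the reactant at its lowest located minimum at ωB97M-V/def2-TZVP//B3LYP-D3(BJ)/def2-SVP in the gas phase came out 7.8 kcal/mol too low.

That figure is bare electronic energy. What happens as you dress it? Zero-point energy is the vibrational energy that a molecule keeps even in its lowest state. Add it and you reach a barrier in electronic energy with zero-point energy above the reactant at its lowest located minimum at ωB97M-V/def2-TZVP//B3LYP-D3(BJ)/def2-SVP in the gas phase that comes to 34.9 kcal/mol. Enthalpy brings you to a barrier in enthalpy above the reactant at its lowest located minimum at ωB97M-V/def2-TZVP//B3LYP-D3(BJ)/def2-SVP in the gas phase that comes to 34.4 kcal/mol. Free energy then takes you to a barrier in free energy (harmonic, 1 atm) above the reactant at its lowest located minimum at ωB97M-V/def2-TZVP//B3LYP-D3(BJ)/def2-SVP in the gas phase that comes to 37.4 kcal/mol. Change the treatment of the low modes and you have a barrier in free energy (low modes after Grimme, 1 atm) above the reactant at its lowest located minimum at ωB97M-V/def2-TZVP//B3LYP-D3(BJ)/def2-SVP in the gas phase that comes to 36.3 kcal/mol.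

Now keep the geometries and change the method. What then? The barrier in electronic energy above the reactant at its lowest located minimum in the gas phase, always with the saddle point and the minima on both sides as optimised at B3LYP-D3(BJ)/def2-SVP, comes to 27.9 kcal/mol at B3LYP-D3(BJ)/def2-SVP, 28.0 kcal/mol at B3LYP-D3(BJ)/def2-TZVP, 32.3 kcal/mol at PBE0-D3(BJ)/def2-SVP, 34.3 kcal/mol at ωB97X-D/6-311+G(d,p) and 35.8 kcal/mol at ωB97M-V/def2-TZVP.

Solvent comes last. To begin, going from the gas phase to the SMD (solvation model based on density) continuum model of toluene at B3LYP-D3(BJ)/def2-SVP, in electronic energy, moves the barrier, counted from the reactant at its lowest located minimum, by 1.0 kcal/mol, which counts as about the same. Then going from the gas phase to the SMD (solvation model based on density) continuum model of acetonitrile at B3LYP-D3(BJ)/def2-SVP, in electronic energy, lowers the barrier, counted from the reactant at its lowest located minimum, by 2.1 kcal/mol.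

Where does the step lead? The step shows a reaction energy of -18.7 kcal/mol in electronic energy between the minima at the two ends of the path at ωB97M-V/def2-TZVP//B3LYP-D3(BJ)/def2-SVP in the gas phase. The calculation adds a reaction energy of -18.1 kcal/mol in electronic energy between the separate, relaxed molecules of the two sides at ωB97M-V/def2-TZVP//B3LYP-D3(BJ)/def2-SVP in the gas phase. The blind forecast of -17.0 kcal/mol for the reaction energy in electronic energy between the separate, relaxed molecules of the two sides at ωB97M-V/def2-TZVP//B3LYP-D3(BJ)/def2-SVP in the gas phase came out 1.1 kcal/mol too high, which counts as a hit.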